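`CC(=O)O[C:4]([CH:7]=[CH2:2])=[CH2:5].FC[CH:3]=[O:8]`

The forecaster thought of the acetoxy group on C4 on seeing this reaction: `CC(=O)O[C:4]([CH:7]=[CH2:2])=[CH2:5].FC[CH:3]=[O:8]>>CC(=O)O[C:4]1=[CH:7][CH2:2][C@H:3](CF)[O:8][CH2:5]1`. As drawn, from left to right, this step is a hetero-Diels-Alder reaction of a diene with a heterodienophile. Partner A is `[CH2:2]=[CH:7][C:4](=[CH2:5])OC(C)=O`, which bears C2, C4, C5 and C7, and partner B is `[O:8]=[CH:3]CF`, which bears C3 and O8.

A careful reader asks what the drawing settles by itself. It settles the connections. C2-C3 forms and C5-O8 forms, and the product has a ring of six atoms that holds O8. Within that ring, C7-C4 rises to a double bond, while C2-C7 and C4-C5 each drop to a single bond. In partner B, C3-O8 drops to a single bond. The transition state in question is the exo one, with a ring of six reacting atoms. The drawing leaves three matters open: how long the forming bonds are at the saddle point, how far the step has come there, and how high the barrier stands.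

The forecaster reasoned that the lone pairs of the acetoxy oxygen would push electron density toward C5. C5 should then be the more nucleophilic end of partner A. C3 should be the electrophilic site of partner B, with the fluoromethyl group pulling density away from it. The forecaster judged the pairing of C5 with O8 imperfect, since both ends should be nucleophilic. The forecaster concluded that this mismatch would raise the barrier above that of the alternative pairing. Bending an aldehyde into a ring should also carry an intrinsic cost. The forecaster expected C2-C3 to be the more advanced bond and the C5-O8 distance to be noticeably longer, since oxygen would be adding to a carbon that was itself electron-rich. The forecaster pictured the transition state roughly midway between reactants and product.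

What has to be known at the outset is the geometry of the saddle point. How long is the carbon-carbon contact there? The optimised structure has C2-C3 measuring 2.06 Å at the transition state. The forecast of 2.05 Å for C2-C3 was 0.01 Å too short, which counts as a hit. And the carbon-oxygen contact? The same structure has C5-O8 measuring 2.06 Å. The forecast of 2.40 Å for C5-O8 was 0.34 Å too long. For scale, the path ends with C2-C3 measuring 1.53 Å at the product end of the path and C5-O8 measuring 1.41 Å.

Is there a stop on the way between the two ends? The path has a single stage.

How far has the step come at its saddle point? Distances need a second measure beside them, and a definition comes with it: by bond order is meant the Wiberg bond order in the IAO basis, by charge the IAO charge, at B3LYP-D3(BJ)/def2-SVP. The two new links carry C2-C3 with a bond order of 0.45 at the transition state and C5-O8 with a bond order of 0.33. Within partner A the calculation has C7-C4 with a bond order of 1.37, C2-C7 with a bond order of 1.43 and C4-C5 with a bond order of 1.44. Within partner B stands C3-O8 with a bond order of 1.45. Each forming bond can be set against its full change: C2-C3 has made 45% of its change in bond order, and C5-O8 has made 34% of its change in bond order. On average the two forming bonds stand at 40% of their change in bond order. The blind forecast that the transition state would be central does not hold: the transition state is early.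

That leaves the energy, and a sceptic first wants the convention spelled out: what follows is electronic energy with zero-point energy at PBE0-D3(BJ)/def2-SVP on geometries from B3LYP-D3(BJ)/def2-SVP in the gas phase, with each barrier counted from the separated molecules, wherever nothing else is named. What separates the two ends of the step? Between them stands a reaction energy of -33.1 kcal/mol at PBE0-D3(BJ)/def2-SVP//B3LYP-D3(BJ)/def2-SVP in the gas phase, in electronic energy with zero-point energy, between the separate, relaxed molecules of the two sides.

What does it cost each partner to take up its shape at the saddle point? The electronic distortion energy of partner A at B3LYP-D3(BJ)/def2-SVP in the gas phase, 25.4 kcal/mol, is larger than that of partner B, 13.5 kcal/mol. Against those costs stands an electronic interaction energy of -20.0 kcal/mol between the two distorted partners at the transition state at B3LYP-D3(BJ)/def2-SVP in the gas phase.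

Does the surrounding medium move the barrier? For the nonpolar case, at B3LYP-D3(BJ)/def2-SVP, in electronic energy, the SMD (solvation model based on density) continuum model of toluene in place of the gas phase moves the barrier, counted from the separated molecules, by 0.2 kcal/mol: the two values count as about the same. For the polar case, at B3LYP-D3(BJ)/def2-SVP, in electronic energy, the SMD (solvation model based on density) continuum model of acetonitrile in place of the gas phase moves the barrier, counted from the separated molecules, by 0.3 kcal/mol: the two values count as about the same.

The final question is how high the barrier stands, and how much that height depends on the method chosen. On the geometries optimised at B3LYP-D3(BJ)/def2-SVP, the saddle point's and those of the minima on both sides, the barrier in electronic energy with zero-point energy above the separated molecules in the gas phase comes to 21.1 kcal/mol at B3LYP-D3(BJ)/def2-SVP, 22.7 kcal/mol at M06-2X/6-31G(d), 21.4 kcal/mol at PBE0-D3(BJ)/def2-TZVP, 27.6 kcal/mol at ωB97X-D/def2-TZVP and 19.6 kcal/mol at PBE0-D3(BJ)/def2-SVP. The blind forecast of 25.0 kcal/mol for the barrier in electronic energy with zero-point energy above the separated molecules at PBE0-D3(BJ)/def2-SVP//B3LYP-D3(BJ)/def2-SVP in the gas phase was 5.4 kcal/mol too high. For steps of this kind the more reliable ωB97M-V/def2-TZVP puts the reaction energy about 7 kcal/mol higher than PBE0-D3(BJ)/def2-SVP does, which would make it about -26 kcal/mol with zero-point energy for this step.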